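In `C/[N:5]=[C:8](\C)[O:1][C:9](=O)C1CC1>>C[N:5]([C:8](C)=[O:1])[C:9](=O)C1CC1`, the bond to be made is N5-C9 and the bond to be broken is O1-C9. The step drawn here, read from left to right, is a Mumm rearrangement. The reactant is a single neutral molecule, and the step is a change within it: no partner enters and no fragment leaves. Its backbone is a chain of three atoms, N5, C8 and O1. N5 carries a methyl group and is joined to C8 by a double bond. C8 carries a further methyl group and is joined to O1 by a single bond. As drawn, the two methyl groups stand on the same side of the double bond between N5 and C8, and O1 stands opposite the methyl group of N5. O1 is also joined to C9, a carbonyl carbon that carries a cyclopropyl group, a ring of three carbon atoms. C9 therefore leaves one end of the chain for the other. The bonds within the chain change their order in the same step: C8-O1 rises to a double bond, and C8-N5 drops to a single bond. The carbonyl group on C9, the cyclopropyl ring and both methyl groups keep their bonds as drawn. In the product, N5 has three single bonds, to its methyl group, to C8 and to C9, and it stands between two carbonyl groups: the new one, made of C8 and O1, and the one on C9. O1 now bears C8 alone. Gas phase, electronic energies, barriers from the reactant at its lowest located minimum; the geometries come from B3LYP-D3(BJ)/def2-SVP. Between B3LYP-D3(BJ)/def2-SVP and B3LYP-D3(BJ)/def2-TZVP this step's barrier moves by 0.0 kcal/mol: from 19.5 kcal/mol to 19.5 kcal/mol. Among the 39 steps of its class computed alike the median move is 0.0 kcal/mol; between -0.5 kcal/mol and +0.5 kcal/mol lie eight of ten: this step lies inside that span. The class's median move, 0.0 kcal/mol, is small: what counts on a next step of this class computed alike is the allowance: the barrier at B3LYP-D3(BJ)/def2-SVP with the median added came within 0.5 kcal/mol of the barrier at B3LYP-D3(BJ)/def2-TZVP in eight of ten or more of these steps. Held against this step: the sum, 19.5 kcal/mol, lies 0.0 kcal/mol from the barrier at B3LYP-D3(BJ)/def2-TZVP, 19.5 kcal/mol: inside the allowance.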